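What is the barrier of the step `OC[C@@H:3]1[O:4]CC[CH2:7]1>>OC[C-:3]=[O+:4]CC[CH3:7]` in two kinds of calculation, where does the step stand among its class, and what allowance applies to a next step of that class?

The bonds to be made and broken are these: C7-H3 forms, C3-H3 breaks and C3-C7 breaks, while C3-O4 rises to a double bond. By its class are meant the steps of two public data sets, computed anew, that share its pattern of bonds formed, broken and changed in order between the same elements.

The reactant is a cyclic ether, a saturated five-membered ring of four carbons and one oxygen, O4. C3 is bonded in the ring to O4 and to C7, and it is the one stereocentre as drawn. Outside the ring it carries H3 and a hydroxymethyl group. C7 is one of three ring methylene carbons, and the other two stand between C7 and O4. No bond of the hydroxymethyl group and no bond of these two methylene carbons is among those that change. O4 keeps both of its carbon neighbours through the step.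

C3 and C7 are directly bonded neighbours in the reactant, and H3 passes from the one to the other as their bond breaks. At the saddle point three of the four named atoms, C3, H3 and C7, form a ring, and C3-O4 lies outside it.

The product is an open chain with the same atoms as the reactant. C7 is now the methyl end of a propyl chain on O4. C3 bears no hydrogen, only the hydroxymethyl group and a double bond to O4, and as drawn the formal negative charge stands on C3 and the formal positive charge on O4.

Counted from the minimum at the reactant end of the path: electronic energies, gas phase, geometries from B3LYP-D3(BJ)/def2-SVP throughout. At M06-2X/def2-TZVP this step's barrier is 85.9 kcal/mol, at ωB97M-V/def2-TZVP 85.7 kcal/mol: a move by -0.2 kcal/mol. The 223 steps of its class computed alike show -0.8 kcal/mol in the median for that change, eight of ten between -2.2 kcal/mol and -0.2 kcal/mol: this step lies at the upper edge of that span. A next step of this class computed alike: its barrier at M06-2X/def2-TZVP plus the class's median, give or take 1.4 kcal/mol, is what to expect at ωB97M-V/def2-TZVP: it held in eight of ten or more of these steps. For this step the sum is 85.1 kcal/mol and the barrier at ωB97M-V/def2-TZVP 85.7 kcal/mol: 0.6 kcal/mol apart, within the allowance; without the median added the miss is 0.2 kcal/mol; this step is itself among the 223 steps counted.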